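The groups on and next to the reacting atoms can be read from the structures of this step, `Fc1cccc([N:4]=[N+:6]=[N-:8])c1.C[C:1]#[C:7]Br>>C[c:1]1[n:4](-c2cccc(F)c2)[n:6][n:8][c:7]1Br`. As drawn, from left to right, this step is a 1,3-dipolar cycloaddition of an azide to an alkyne. The azide, `[N-:8]=[N+:6]=[N:4]c1cccc(F)c1`, is a chain of three nitrogen atoms, N4, N6 and N8, drawn with a positive formal charge on the central N6 and a negative formal charge on the terminal N8. Of these three atoms, N4 alone is bonded to a group outside the chain: it bears a benzene ring. That ring carries a fluorine atom, and one ring carbon separates the carbon bearing the fluorine from the carbon bearing N4, which places the fluorine meta to the azide. N8 carries no substituent. The alkyne, `C[C:1]#[C:7]Br`, is bromopropyne: two carbon atoms, C1 and C7, are joined by a triple bond, with a methyl group on C1 and a bromine atom on C7. Neither alkyne carbon bears hydrogen. Two bonds form in this step, N4-C1 and N8-C7, and each joins one end of the azide chain to one alkyne carbon. The product, `C[c:1]1[c:7](Br)[n:8][n:6][n:4]1-c1cccc(F)c1`, contains a new five-membered triazole ring. In that ring N4 bears the fluorophenyl group and is bonded to the methyl-bearing C1, while N8 is bonded to the bromine-bearing C7. The product is drawn with no formal charges.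
Counted from the separated molecules: electronic energies, gas phase, geometries from B3LYP-D3(BJ)/def2-SVP throughout. At B3LYP/def2-SVP this step's barrier is 23.2 kcal/mol, at B3LYP-D3(BJ)/def2-SVP 16.2 kcal/mol: a move by -7.0 kcal/mol. The class's own record, 131 steps computed alike: a median move of -6.6 kcal/mol, eight of ten from -8.0 kcal/mol to -5.2 kcal/mol: this step lies inside that span. What to allow for on a next step of this class computed alike: 1.4 kcal/mol around the barrier at B3LYP/def2-SVP with the class's median added, as in eight of ten or more of these steps. On this step itself 23.2 kcal/mol with the median added gives 16.6 kcal/mol, 0.4 kcal/mol from the 16.2 kcal/mol at B3LYP-D3(BJ)/def2-SVP: within that allowance; taken as it is, the barrier at B3LYP/def2-SVP misses that at B3LYP-D3(BJ)/def2-SVP by 7.0 kcal/mol; this step is one of the 131 steps counted.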